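What stands on the reacting atoms as drawn? The step is drawn as `[CH3:1][OH:9].c1ccc(/[N:5]=[CH:4]/c2ccco2)cc1>>[CH2:1]=[O:9].c1ccc([NH:5][CH2:4]c2ccco2)cc1`.

As drawn, from left to right, this step is an uncatalysed transfer of two hydrogens from an alcohol to an imine.

What are the two molecules on the left? The alcohol is methanol: C1 carries O9 and three hydrogens, H1 among them, and O9 carries H9. In the imine, C4 and N5 share a double bond. C4 also carries one hydrogen and a furan ring, attached at the ring carbon next to the ring oxygen. N5 carries a phenyl ring and no hydrogen.

What are the two molecules on the right? One is formaldehyde, with C1 double-bonded to O9 and bearing two hydrogens, and with no hydrogen on O9. The other is an amine: N5 bears the phenyl ring, the former H9 and a single bond to C4. C4 is now a methylene carbon between N5 and the furan ring, with the former H1 as one of its two hydrogens.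

Which bonds are new, and which are gone? Two bonds form, H1-C4 and H9-N5. Two break, H1-C1 and O9-H9. H1 passes from C1 to C4, and H9 passes from O9 to N5.

What happens between the heavy atoms? C1-O9 rises to a double bond, and C4-N5 drops to a single bond.

How do the reacting atoms pair up? C1 and O9, the two atoms that give up a hydrogen, are neighbours, and C4 and N5, the two that take one up, are neighbours as well.

By reaction energy is meant the difference between the separate, relaxed molecules of the two sides; the comparison is of electronic energies in the gas phase; one set of geometries, optimised at B3LYP-D3(BJ)/def2-SVP, serves both levels. This step's reaction energy is 1.6 kcal/mol at M06-2X/def2-TZVP and -0.1 kcal/mol at ωB97M-V/def2-TZVP; the shift is -1.7 kcal/mol; the two levels give the reaction energy opposite signs. For this class (168 counted steps), the same change of level shifts the reaction energy by -1.2 kcal/mol in the median, by -1.6 kcal/mol to -0.9 kcal/mol in eight of ten; this step, one of those counted, lies under that span. With a further step of this class in hand, its reaction energy at M06-2X/def2-TZVP less 1.2 kcal/mol stands for the one at ωB97M-V/def2-TZVP, give or take 0.4 kcal/mol (how far that span reaches from its median); the margin is on the shift between the two levels alone, not on how accurate either level is. Worked on this step, 1.6 kcal/mol less 1.2 kcal/mol makes 0.4 kcal/mol, where ωB97M-V/def2-TZVP gives -0.1 kcal/mol, 0.5 kcal/mol away, outside the margin.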